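On the board we have two molecules before anything changes. `Br[C:7]([CH:4]=[CH2:2])=[CH2:9].CC(C)[CH:8]=[O:5]>>CC(C)[C@H:8]1[CH2:9][C:7](Br)=[CH:4][CH2:2][O:5]1`. Partner A is `[CH2:2]=[CH:4][C:7](=[CH2:9])Br`, which bears C2, C4, C7 and C9, and partner B is `CC(C)[CH:8]=[O:5]`, which bears O5 and C8. One is a butadiene that carries bromine on an inner carbon, the other an aldehyde with an isopropyl group on its carbonyl carbon. As drawn, C9-C8 forms and C2-O5 forms, and a six-membered ring with one oxygen closes. For the start of the computed path, the reactant end of the path is one complex in which the two partners lie side by side.

Reactant end of the path, transition state, product end: in that order, the Wiberg orders (IAO basis, at B3LYP-D3(BJ)/def2-SVP) of the bonds that change: C9-C8 0.00, 0.46, 0.98; C2-O5 0.01, 0.34, 0.98; C7-C4 1.08, 1.38, 1.87; C9-C7 1.88, 1.41, 1.03; C4-C2 1.91, 1.49, 1.00; C8-O5 1.91, 1.44, 0.95.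

C9-C8 makes up 65% of the stretching of the two forming bonds in the transition state's imaginary mode (559i cm-1): the largest share.

Atom by atom, the IAO charge, at B3LYP-D3(BJ)/def2-SVP, in e at the reactant end of the path, the transition state, the product end: C9 -0.29, -0.30, -0.26; C7 -0.03, 0.00, -0.05; C4 -0.14, -0.18, -0.18; C2 -0.27, -0.12, -0.03; C8 0.28, 0.17, 0.11; O5 -0.39, -0.45, -0.40.

C8 is the carbonyl carbon of partner B, with the isopropyl group on one side and the oxygen O5 on the other. In the calculation, on the way to the transition state C8 has become more negative by 0.11 e: the largest such shift among the labelled atoms. C2 is the methylene end of partner A that lies away from the bromine, the carbon that ends up next to the ring oxygen in the product. Here the largest shift toward positive charge among the labelled atoms on the way to the transition state is C2's: 0.15 e. We look at the bromodiene as one fragment at the saddle point, and partner A as a whole bears a net charge of +0.18 e at the transition state: it has given up that much negative charge to the other partner. Two of the changing bonds end at C8, and two at C2.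

Reactant end of the path, transition state, product end: in that order, the sum of the Wiberg orders of the changing bonds that end at one atom: C8 (C9-C8 and C8-O5): 1.91, 1.90, 1.93, all three within 0.10 of each other; C2 (C2-O5 and C4-C2): 1.92, 1.83, 1.98, the transition state's neither the lowest nor the highest of the three by as much as 0.10.

For the exo approach of the aldehyde to the bromodiene, with the reacting atoms in a ring of six, the calculation gives a barrier in electronic energy above the separated molecules at ωB97M-V/def2-TZVP//B3LYP-D3(BJ)/def2-SVP in the gas phase that comes to 26.6 kcal/mol.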